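`Cl[C:8]([CH:9]=[CH2:3])=[CH2:6].C/[N:4]=[CH:2]/C1CC1`

Bonds to make: C6-C2 and C3-N4, in `Cl[C:8]([CH:9]=[CH2:3])=[CH2:6].C/[N:4]=[CH:2]/C1CC1>>C[N:4]1[CH2:3][CH:9]=[C:8](Cl)[CH2:6][C@H:2]1C1CC1`. Going through the drawing atom by atom, the diene `[CH2:3]=[CH:9][C:8](=[CH2:6])Cl` has its ends at C6 and C3, with C8 and C9 as its inner carbons and chlorine on C8. The heterodienophile `C/[N:4]=[CH:2]/C1CC1` has its double bond between C2 and N4, with the cyclopropyl group on C2 and a methyl group on N4. C6-C8 drops to a single bond, C9-C3 drops to a single bond, and C2-N4 drops to a single bond. C8-C9 rises to a double bond. The product `C[N:4]1[CH2:3][CH:9]=[C:8](Cl)[CH2:6][C@H:2]1C1CC1` is a six-membered ring made of N4, C3, C9, C8, C6 and C2, with chlorine still on C8 and the cyclopropyl group still on C2.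

The step drawn here, read from left to right, is a hetero-Diels-Alder reaction of a diene with a heterodienophile.

Note for later on where the geometries come from: the saddle point and the minima on both sides were optimised at B3LYP-D3(BJ)/def2-SVP, and every other level here is a single point on those geometries. At the saddle point the reacting atoms form a ring of six atoms, and the shape is endo, with cyclopropyl as the reference group. Open questions for this one saddle point: how far apart do the barriers lie from level to level, and which way does each shift go? How high is the barrier at each level?

Convention for these notes: unless something else is named, barriers are counted from the separated molecules and given in electronic energy, in the gas phase, at B3LYP-D3(BJ)/def2-SVP. Shifts come first. Keeping the basis set of the geometry's own level, set against B3LYP-D3(BJ)/def2-SVP, B3LYP/def2-SVP//B3LYP-D3(BJ)/def2-SVP raises the barrier, counted from the separated molecules, by 11.1 kcal/mol; both barriers are in electronic energy in the gas phase. Changing functional and basis set at once, set against B3LYP-D3(BJ)/def2-SVP, ωB97X-D/def2-TZVP//B3LYP-D3(BJ)/def2-SVP raises the barrier, counted from the separated molecules, by 7.2 kcal/mol; both barriers are in electronic energy in the gas phase.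

Now the barriers themselves, starting from the geometry's own level. The calculation has a 19.5 kcal/mol barrier at B3LYP-D3(BJ)/def2-SVP in the gas phase, in electronic energy, above the separated molecules. Next in the same order of levels comes a 30.6 kcal/mol barrier at B3LYP/def2-SVP//B3LYP-D3(BJ)/def2-SVP in the gas phase, in electronic energy, above the separated molecules. Then there is a 26.7 kcal/mol barrier at ωB97X-D/def2-TZVP//B3LYP-D3(BJ)/def2-SVP in the gas phase, in electronic energy, above the separated molecules.

Same levels again for the other end of the path, where the product ring is closed. Here the starting entry is a -33.4 kcal/mol reaction energy at B3LYP-D3(BJ)/def2-SVP in the gas phase, in electronic energy, between the separate, relaxed molecules of the two sides. Next comes a -24.6 kcal/mol reaction energy at B3LYP/def2-SVP//B3LYP-D3(BJ)/def2-SVP in the gas phase, in electronic energy, between the separate, relaxed molecules of the two sides. The list closes with a -34.2 kcal/mol reaction energy at ωB97X-D/def2-TZVP//B3LYP-D3(BJ)/def2-SVP in the gas phase, in electronic energy, between the separate, relaxed molecules of the two sides.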